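A: The forecaster thought at once of a shift of the carboxyl carbon over a three-carbon unit. Here is the step with its labels: `[H]/N=[C:8](/[C:4](=O)O)[CH:5]=[C:1](N)N>>N=[C:8]=[CH:5][C:1](N)(N)[C:4](=O)O`.

B: Read it off for me, as drawn.

A: In the reactant C4 is the carboxyl carbon and it is bonded to C8, the imine carbon. C5 stands between C8 and C1, and C1 bears two amino groups. In the product C4 is bonded to C1. C4-C8 breaks and C4-C1 forms. C4, C8, C5 and C1 make a ring of four atoms at the saddle point.

B: What did the forecaster make of the groups?

A: The forecaster reasoned, mistakenly, that the two amino groups should make C1 a good nucleophile toward C4; in fact they make C5 the nucleophilic end of the alkene. On that mistaken premise, it reasoned that the carboxyl carbon could accept such an attack while its bond to C8 loosens. The forecaster argued that this acyl-transfer character should make the shift cheaper than that of a plain alkyl group. The forecaster held that a four-membered arrangement would still be costly, and from these two considerations it guessed its barrier.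

B: And the look of the transition state?

A: The forecaster judged that the product would give up the conjugated array of the reactant for a cumulene. It expected the saddle point to be late on that ground. It expected the forming bond to be fairly short already, and it guessed that the breaking bond would be somewhat the longer of the two.

B: Now the geometry. How long are the two bonds at the saddle point?

A: The calculation gives C4-C1 at 2.29 Å and C4-C8 at 2.11 Å at the transition state.

B: Lengths are one gauge. How far has each bond changed?

A: A word on the gauge comes with that: the charges are IAO charges and the bond orders are of Wiberg's kind, in the IAO basis, at B3LYP-D3(BJ)/def2-SVP on the data set's geometries. On how far each has come: C4-C1 has made 24% of its change in bond order at the transition state, and C4-C8 has made 64% of its change in bond order.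

B: And the pair as a whole?

A: By the calculation, the two forming and breaking bonds have made 44% of their change in bond order on average.

B: What about the two bonds inside the three-carbon unit?

A: The calculation gives a bond order of 1.61 for C8-C5 and a bond order of 1.02 for C1-C5.

B: Then the energies. By which convention?

A: For what comes next, energies are given in electronic energy at B3LYP-D3/TZVP in the gas phase, unless something else is named, and a barrier is counted from the reactant as the data set optimised it on its own. The energies are the RGD1 data set's own, at B3LYP-D3/TZVP; the set assigned the saddle point to this reaction with a trained classifier and reports no path followed from it at a DFT level; bond orders and charges are ours, at B3LYP-D3(BJ)/def2-SVP on the data set's geometries.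

B: How high is the barrier?

A: The calculation gives a barrier of 64.1 kcal/mol in electronic energy at B3LYP-D3/TZVP in the gas phase (above the reactant as the data set optimised it on its own).

B: And the two sides against each other?

A: The calculation gives a reaction energy of 22.3 kcal/mol in electronic energy at B3LYP-D3/TZVP in the gas phase (between the molecules of the two sides, each as the data set optimised it on its own).

B: And the way back?

A: For the back reaction the calculation gives a reverse barrier of 41.8 kcal/mol in electronic energy at B3LYP-D3/TZVP in the gas phase (above the product as the data set optimised it on its own).

B: Go through the guesses one by one. The barrier?

A: On the height: the blind forecast of 40.0 kcal/mol for the barrier in electronic energy at B3LYP-D3/TZVP in the gas phase (above the reactant as the data set optimised it on its own) came out 24.1 kcal/mol too low.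

B: The place of the saddle point?

A: On that point, the blind forecast that the transition state would be late does not hold: the transition state is central.

B: The forming bond?

A: For its length, the blind forecast of 1.98 Å for C4-C1 at the transition state came out 0.31 Å too short.

B: And the breaking bond?

A: For that one, the forecast of 2.12 Å for C4-C8 came out 0.01 Å too long, which counts as a hit.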